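How high is the barrier for this silyl group to move around its ring, and which of the many possible numbers should I call the barrier?

Start with the drawing: `CC(=O)OC[C:6]1=[CH:7][CH:8]=[CH:9][C@@H:4]1[SiH3:2]>>CC(=O)OC[C:6]1=[CH:4][C@@H:9]([SiH3:2])[CH:8]=[CH:7]1`. The ring has five carbons. C4 is the one saturated ring carbon on the left, and it carries the silyl group. It is bonded to C6, which carries the acetoxymethyl side chain, and to C9, which carries only a hydrogen. On the right the silyl group sits on C9. So the Si2-C4 bond breaks and the Si2-C9 bond forms. C4-C6 and C8-C7 rise to double bonds, while C9-C8 and C7-C6 drop to single bonds. The step drawn here, read from left to right, is a [1,5]-sigmatropic shift of a silyl group around a cyclopentadiene ring.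

The forecaster reasoned that silicon would suit this migration, with its long bonds and its large, diffuse orbitals. It expected the main cost to be the partial loss of one silicon-carbon bond. Delocalization over the five ring carbons should offset that cost. The forecaster thought the side chain would matter only mildly for the reaction energy. It reasoned that the silyl group and side chain on neighbouring carbons would be a cost in the reactant that the product would shed. It expected the step to be close to thermoneutral and slightly downhill.

Now we need an energy. The level is ωB97M-V/def2-TZVP//B3LYP-D3(BJ)/def2-SVP in the gas phase and the energies are given in electronic energy, unless something else is named; a barrier is counted from the reactant at its lowest located minimum. For this saddle point, the calculation gives a 12.1 kcal/mol barrier in electronic energy above the reactant at its lowest located minimum at ωB97M-V/def2-TZVP//B3LYP-D3(BJ)/def2-SVP in the gas phase. On the height of the climb, the blind forecast of 14.0 kcal/mol for the barrier in electronic energy above the reactant at its lowest located minimum at ωB97M-V/def2-TZVP//B3LYP-D3(BJ)/def2-SVP in the gas phase lies 1.9 kcal/mol over the calculated value and counts as a hit.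

That is one barrier among several. Zero-point energy brings an 11.9 kcal/mol barrier in electronic energy with zero-point energy above the reactant at its lowest located minimum at ωB97M-V/def2-TZVP//B3LYP-D3(BJ)/def2-SVP in the gas phase. Enthalpy brings an 11.5 kcal/mol barrier in enthalpy above the reactant at its lowest located minimum at ωB97M-V/def2-TZVP//B3LYP-D3(BJ)/def2-SVP in the gas phase. Free energy brings a 12.6 kcal/mol barrier in free energy (harmonic, 1 M) above the reactant at its lowest located minimum at ωB97M-V/def2-TZVP//B3LYP-D3(BJ)/def2-SVP in the gas phase.

The treatment of low modes after Grimme places each vibration's entropy between that of a harmonic oscillator and that of a free rotor, the softer the vibration the closer to the rotor, while zero-point energy and enthalpy stay harmonic. That treatment brings a 12.4 kcal/mol barrier in free energy (low modes after Grimme, 1 M) above the reactant at its lowest located minimum at ωB97M-V/def2-TZVP//B3LYP-D3(BJ)/def2-SVP in the gas phase.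

Now keep the geometries and change the method. With the saddle point and the minima on both sides kept as optimised at B3LYP-D3(BJ)/def2-SVP, the barrier in electronic energy above the reactant at its lowest located minimum in the gas phase comes to 14.1 kcal/mol at B3LYP-D3(BJ)/def2-SVP, 14.0 kcal/mol at B3LYP-D3(BJ)/6-31G(d), 13.6 kcal/mol at B3LYP-D3(BJ)/def2-TZVP, 12.9 kcal/mol at ωB97X-D/def2-TZVP and 12.1 kcal/mol at ωB97M-V/def2-TZVP.

Solvent comes last. For acetonitrile, going from the gas phase to the SMD (solvation model based on density) continuum model of acetonitrile at B3LYP-D3(BJ)/def2-SVP, in electronic energy, moves the barrier, counted from the reactant at its lowest located minimum, by 0.2 kcal/mol, which counts as about the same. For toluene, going from the gas phase to the SMD (solvation model based on density) continuum model of toluene at B3LYP-D3(BJ)/def2-SVP, in electronic energy, moves the barrier, counted from the reactant at its lowest located minimum, by 0.1 kcal/mol, which counts as about the same.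

And where does the step lead? The step shows a reaction energy in electronic energy between the minima at the two ends of the path at ωB97M-V/def2-TZVP//B3LYP-D3(BJ)/def2-SVP in the gas phase that comes to -0.1 kcal/mol. The blind forecast of -1.0 kcal/mol for the reaction energy in electronic energy between the separate, relaxed molecules of the two sides at ωB97M-V/def2-TZVP//B3LYP-D3(BJ)/def2-SVP in the gas phase lies 1.4 kcal/mol under the calculated value and counts as a hit.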